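Student: How do I work out what happens, and at what cost, when this dialdehyde gives up hydrogen?

Here is the problem in full. Consider `O=CC[CH2:8][CH:4]=O>>[H][H].O=CC[CH:8]=[C:4]=O`. Barriers are counted from the reactant as the data set optimised it; unless something else is named they are given in electronic energy with zero-point energy, in the gas phase, at B97-D3/def2-mSVP. The energies at B97-D3/def2-mSVP are those of the data set of Grambow, Pattanaik and Green; the set checked that the motion of the imaginary mode fits the bonds that change and reports no path followed down from the saddle point; bond orders, charges and any energy named at B3LYP-D3(BJ)/def2-SVP are ours, on the data set's geometries. How high is the barrier, and is the transition state early, central or late?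

Let us read the structures. The reactant `O=CC[CH2:8][CH:4]=O` is a chain of four carbons with an aldehyde group at each end. C4 is one of the aldehyde carbons and carries H4. C8 is the methylene carbon next to it and carries H8. On the product side H8 and H4 are bonded to each other, and the carbon fragment is `O=[C:4]=[CH:8]CC=O`, in which C8 and C4 are drawn with a double bond. So C8-H8 breaks, C4-H4 breaks, H8-H4 forms, and C8-C4 rises to a double bond. The other aldehyde group is drawn the same on both sides.

Which atoms take part at the saddle point? H8, C8, C4 and H4, and they form a ring of four atoms.

What does that ring look like? In the reactant the calculation gives C8-H8 at 1.10 Å in the reactant as the data set optimised it and C4-H4 at 1.12 Å. At the saddle point it gives H8-H4 at 1.05 Å and C8-H8 at 1.73 Å and C4-H4 at 1.32 Å at the transition state. For the hydrogen molecule it gives H8-H4 at 0.75 Å in the products as the data set optimised them together.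

How far has each bond come? A word on the measure: the bond orders are of Wiberg's kind, in the IAO basis and the charges are IAO charges, at B3LYP-D3(BJ)/def2-SVP on the data set's geometries. By that measure C8-H8 has made 70% of its change in bond order at the transition state, and C4-H4 has made 42% of its change in bond order. For the new bond, H8-H4 has made 29% of its change in bond order. Of the two bonds to carbon, at the transition state, C8-H8 is further along than C4-H4, and C8-H8 is further along than H8-H4 at the transition state. The carbon-carbon bond of the ring shows a C8-C4 bond order of 1.38 at the transition state.

Where does that place the saddle point between the two sides? On average, the three forming and breaking bonds have made 47% of their change in bond order on average, and the transition state is central. How evenly the bonds share the change is given by a synchronicity of 0.76 at the transition state.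

How high is the climb? The calculation gives a barrier of 74.0 kcal/mol in electronic energy with zero-point energy at B97-D3/def2-mSVP in the gas phase (above the reactant as the data set optimised it). How do the two sides compare in energy? The calculation gives a reaction energy of 22.1 kcal/mol in electronic energy with zero-point energy at B97-D3/def2-mSVP in the gas phase (between the two sides as the data set optimised them). And the way back, hydrogen adding to the ketene? For that the calculation gives a reverse barrier of 51.8 kcal/mol in electronic energy with zero-point energy at B97-D3/def2-mSVP in the gas phase (above the products as the data set optimised them together, as one complex).

The answer: a barrier of 74.0 kcal/mol in electronic energy with zero-point energy at B97-D3/def2-mSVP in the gas phase (above the reactant as the data set optimised it); a central transition state.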